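`COc1ccc([C+]([CH:2]=[CH2:9])[CH:7]=[CH2:4])cc1>>COc1ccc(C2=[CH:7][CH2:4][CH2:9][CH+:2]2)cc1`

`Fc1ccc([C+]([CH:2]=[CH2:9])[CH:7]=[CH2:4])cc1>>Fc1ccc(C2=[CH:7][CH2:4][CH2:9][CH+:2]2)cc1`

The two reactions drawn here belong to one class: read from left to right, each is a 4 pi electrocyclic ring closure of a pentadienyl cation.

The single change between the two structures lies at the para position of the aryl ring: the 4-methoxyphenyl member carries a methoxy group there, and the 4-fluorophenyl member carries a fluorine atom. In each member the reactant is a cation whose unlabelled central carbon bears the formal positive charge and is bonded to the aryl ring and to two vinyl arms. One arm consists of C2 and its terminal carbon C9, the other of C7 and its terminal carbon C4. The bond changes are the same in both reactions. The two terminal carbons join, so C9-C4 forms as a new bond. C9-C2 drops to a single bond, and C7-C4 drops to a single bond. The changed group stands away from the reacting atoms, on the aryl carbon para to the one bonded to the central carbon. Each product is a cyclopentenyl cation, a ring of five carbon atoms with the aryl ring attached to one of them. That aryl-bearing carbon is drawn double-bonded to C7, while C4 and C9 are methylene carbons. C2, bonded to the aryl-bearing carbon, holds the formal positive charge.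

The numbers compared are electronic energies at B3LYP-D3(BJ)/def2-SVP; for either member a barrier is the height above the reactant at its lowest located minimum; both media use one set of geometries, optimised in the gas phase; gaps of 1.0 kcal/mol or less are left uncalled. For the 4-methoxyphenyl member the barrier in the gas phase is 18.9 kcal/mol, for the 4-fluorophenyl member it is 14.9 kcal/mol, a gap of 4.0 kcal/mol with the 4-fluorophenyl member as the lower. In a conductor-like polarizable continuum model of toluene the calculation gives 16.5 kcal/mol for the 4-methoxyphenyl member and 12.5 kcal/mol for the 4-fluorophenyl member; the gap is 4.0 kcal/mol, and the lower barrier is the 4-fluorophenyl member's. The change from the gas phase to the conductor-like model of toluene moves the 4-methoxyphenyl member's barrier by -2.4 kcal/mol and the 4-fluorophenyl member's by -2.4 kcal/mol; the gap, the 4-fluorophenyl member's barrier less the 4-methoxyphenyl member's, stays at -4.0 kcal/mol: unchanged to the tenth. With 72 pairs of 38 reactions of this class counted, by size, the median move is 1.9 kcal/mol for a barrier and 0.6 kcal/mol for a gap, and eight gaps of ten move by 1.1 kcal/mol or less; of the 61 pairs whose gap is called in the gas phase, the order in the conductor-like model of toluene is the same in 59, the reverse in none and too close to call in 2; the class's count takes in this pair too. With a further pair of the class in view, the estimate of the gap in the conductor-like model of toluene is the gap in the gas phase, to within 1.1 kcal/mol in eight cases of ten; a single barrier is another matter: its median move, 1.9 kcal/mol, is at least twice the gap's, 0.6 kcal/mol; the 1.1 kcal/mol comes from the spread of the gaps' moves and says nothing of the error of the continuum model. Here the gap moves by 0.0 kcal/mol, which is within the allowance of 1.1 kcal/mol; the 4-fluorophenyl member has the lower barrier in the gas phase and in the conductor-like model of toluene alike: the order holds.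

How often such an estimate holds was counted on some computed cases of the class; for further cases it may hold less often.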